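I begin at the reactant end of the path, with two molecules on the page. The first is `[O-][O+]=C(CF)CF`. The second is `OCc1cccc(C(F)(F)F)c1`. I need the labels, and I write the whole step out: `FC[C:8](CF)=[O+:9][O-:1].FC(F)(F)c1cccc(C[OH:4])c1>>FC[C:8](CF)([O:9][OH:1])[O:4]Cc1cccc(C(F)(F)F)c1`. The step drawn here, read from left to right, is an addition of the O-H bond of a single water or alcohol molecule across a carbonyl oxide, computed in the gas phase.

I read the first molecule now. C8 carries two fluoromethyl arms. C8 is doubly bonded to O9, and O9 bears the positive charge. O1 is bonded to O9 and bears the negative charge. I read the second molecule. O4 holds H4 and a methylene carbon. That methylene carbon stands on a benzene ring, and the ring also carries a trifluoromethyl group.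

Now the right-hand side. C8 carries O4 and O9. O9 is bonded to O1, and O1 holds the former H4. The formal charges are gone. I count the changes. Two bonds form, C8-O4 and O1-H4. One breaks, O4-H4. C8-O9 drops to a single bond. H4 moves from O4 to O1. The ring, the trifluoromethyl group and the fluoromethyl arms keep all their bonds as drawn.

Numbers come next, and I fix my terms. Here the level is B3LYP-D3(BJ)/def2-SVP in the gas phase, energies are told in electronic energy and a barrier is measured from the complex of the two partners, save where something else is named. Bond orders are Wiberg bond orders in the IAO basis.

I walk the path from this end. I keep my eyes on C8, O4, H4 and O1. 24% of the way along the stretch of the path in which the bonds change, the electronic energy at B3LYP-D3(BJ)/def2-SVP in the gas phase lies 10.5 kcal/mol above the complex of the two partners; C8-O4 measures 2.09 Å (bond order 0.25), O1-H4 measures 1.50 Å (0.24), O4-H4 measures 1.05 Å (0.63).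

I take the next question. Where does the transition state lie? The transition state comes at 32% of the stretch of the path in which the bonds change. How high is it? The climb comes out as a barrier of 10.9 kcal/mol above the complex of the two partners, in electronic energy at B3LYP-D3(BJ)/def2-SVP in the gas phase. Beside it I set a barrier of 10.6 kcal/mol above the complex of the two partners, in electronic energy at ωB97M-V/def2-TZVP//B3LYP-D3(BJ)/def2-SVP in the gas phase. How far have the bond changes come at that point? Judged by how far the bond changes have come at the transition state, 28% on average (under 40% early, over 60% late), the transition state is early; the per cent of the stretch says where it lies on the way, which is another measure.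

Now H4 and its two oxygens. Do O1-H4 and O4-H4 change one after the other, or as a pair? Along the path O1-H4 and O4-H4 change together. How do the two bonds stand at the transition state? At the transition state, O1-H4 and O4-H4 are about equally far along. I note the shape of the whole path too. The path runs in one stage.

I go on to C8-O4 and O4-H4 once more. 76% of the way along the stretch of the path in which the bonds change, the electronic energy at B3LYP-D3(BJ)/def2-SVP in the gas phase lies 12.0 kcal/mol below the complex of the two partners; C8-O4 measures 1.63 Å (bond order 0.79), O1-H4 measures 0.99 Å (0.75), O4-H4 measures 1.66 Å (0.12). From the point at 76% of that stretch the energy has 15.3 kcal/mol yet to fall to the minimum at the product end of the path. The step comes to a -27.3 kcal/mol reaction energy between the minima at the two ends of the path, in electronic energy at B3LYP-D3(BJ)/def2-SVP in the gas phase.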